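`CC(=O)/[CH:8]=[N+:4](\C)[CH2-:2].C[CH:6]=[CH2:9]`

Let us start with what is drawn on the board. On the left stands the azomethine ylide `[CH2-:2]/[N+:4](C)=[CH:8]/C(C)=O`. C2 is a bare methylene end with the formal negative charge, N4 carries a methyl group and the formal positive charge, and C8 carries an acetyl group and is joined to N4 by a double bond. Facing it we have an alkene with a terminal C9 and a substituted C6. In `[CH2:9]=[CH:6]C` the group on C6 is a methyl group, and in `C=C[Se]C` it is a methylseleno group. All else on the board is identical in the two pairs.

Now we mark the bonds. C8-C9 forms and C2-C6 forms in the same step, and C9-C6 and C8-N4 each drop to a single bond. The products are `CC(=O)[C@@H:8]1[CH2:9][C@@H:6](C)[CH2:2][N:4]1C` and `C[Se][C@@H:6]1[CH2:9][C@@H:8](C(C)=O)[N:4](C)[CH2:2]1`, each with a five-membered ring that holds one nitrogen. So the one change sits directly on a reacting atom: C6 receives a new bond, and the other alkene carbon, C9, is its neighbour.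

From the structures one would expect the two groups to act on the alkene in different ways. The forecaster reasoned that the methyl group would raise the filled orbital of the alkene only a little. It argued that the methylseleno group would conjugate with the double bond through a lone pair. The forecaster thought that this group would polarize the double bond and make C9 easier for C8 to attack. The forecaster expected the methylseleno member to have the lower barrier and guessed a moderate gap between the two.

Energies are given in electronic energy at ωB97M-V/def2-TZVP//B3LYP-D3(BJ)/def2-SVP in the gas phase, unless something else is named, and a barrier is counted from the separated molecules. The blind forecast that the methylseleno member would have the lower barrier holds: the barrier in electronic energy above the separated molecules at ωB97M-V/def2-TZVP//B3LYP-D3(BJ)/def2-SVP in the gas phase for the methyl member, 5.0 kcal/mol, is higher than that for the methylseleno member, 3.0 kcal/mol. On the size of the separation, the blind forecast of 3.0 kcal/mol for the gap by which the methylseleno member would lie below the other, both barriers taken in electronic energy above the separated molecules at ωB97M-V/def2-TZVP//B3LYP-D3(BJ)/def2-SVP in the gas phase, came out 1.0 kcal/mol too large, which counts as a hit. Side by side on the board, the barrier in electronic energy above the separated molecules at ωB97M-V/def2-TZVP//B3LYP-D3(BJ)/def2-SVP in the gas phase of the methylseleno member lies 2.0 kcal/mol below that of the methyl member.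

Let us now look at each transition state. By bond order is meant the Wiberg bond order in the IAO basis, by charge the IAO charge, at B3LYP-D3(BJ)/def2-SVP. We ask how far C2-C6 has come, then C8-C9, and what charge sits on C2, C8 and C9. The two members are about the same in the share of its change in bond order that C8-C9 has made, the share of its change in bond order that C2-C6 has made, the charge on C8, the charge on C2 and the charge on C9, all at the transition state. Next we turn to C6 itself, the atom that bears the group. There, the charge on C6 at the transition state of the methyl member, -0.15 e, is more positive than that at the transition state of the methylseleno member, -0.30 e. Within the methylseleno member, C2-C6 and C8-C9 are about equally far along at the transition state of the methylseleno member.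

Where on the path do the two saddle points stand? The transition state is early in both members. And where does the step end, once the ring has closed? The reaction energy in electronic energy between the separate, relaxed molecules of the two sides at ωB97M-V/def2-TZVP//B3LYP-D3(BJ)/def2-SVP in the gas phase for the methyl member, -60.8 kcal/mol, and that for the methylseleno member, -60.2 kcal/mol, are about the same.

One more pair of barriers goes on the board. The barrier in electronic energy above the separated molecules at B3LYP-D3(BJ)/def2-SVP in the gas phase for the methylseleno member, 0.5 kcal/mol, is lower than that for the methyl member, 1.8 kcal/mol.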